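Take the drawing, `COc1cccc[n:7]1.C[C:9](=[O:1])[O:2][OH:6]>>COc1cccc[n+:7]1[O-:6].C[C:9]([OH:1])=[O:2]`, and read off what sits at the reacting atoms. The step drawn here, read from left to right, is an oxidation of a pyridine at nitrogen to its N-oxide by a peracid. What do you find at the nitrogen? In `COc1cccc[n:7]1` you have a six-membered ring with one nitrogen, N7; the ring carbon on one side of N7 carries a methoxy group, and the ring carbon on its other side carries a hydrogen. And the oxidant? You are looking at `C[C:9](=[O:1])[O:2][OH:6]`, peracetic acid: C9 carries a methyl group, a double bond to O1 and a single bond to O2, while O2 is joined to O6, and O6 bears H6. Which bonds change? O6 passes from O2 to N7: O6-O2 breaks and N7-O6 forms. H6 passes from O6 to O1: O6-H6 breaks and H6-O1 forms. At C9, C9-O1 drops to a single bond and O2-C9 rises to a double bond. What do you have on the right? You have `COc1cccc[n+:7]1[O-:6]`, with a positive formal charge on N7 and a negative one on O6, and `CC(=O)O`, acetic acid. Nothing was optimised in a solvent model: the gas-phase geometries are kept, and the energy in such a model is computed on them as they are; the zero of every barrier is the separated molecules; one level serves throughout, B3LYP-D3(BJ)/def2-SVP, and the energies are electronic. In the gas phase this step's barrier is 13.5 kcal/mol; in a conductor-like polarizable continuum model of toluene it is 12.3 kcal/mol, and the shift is -1.2 kcal/mol. Among the steps counted for the class, 57 in all, the shifts centre on a median of -2.4 kcal/mol, with eight of ten inside -2.8 kcal/mol to -1.7 kcal/mol; this step belongs to those counted and lies above that span. For a further step that belongs to this class, take 2.4 kcal/mol off its barrier in the gas phase to estimate the one in the conductor-like model of toluene, the margin being 0.7 kcal/mol (so far does the span reach from its median); the margin takes up the spread of the shift: how near a continuum model comes to a real solvent is another matter. On the present step 13.5 kcal/mol less 2.4 kcal/mol comes out at 11.1 kcal/mol, and the calculation in the conductor-like model of toluene has 12.3 kcal/mol; the gap, 1.2 kcal/mol, lies outside the margin; the barrier in the gas phase, left as it is, lies just as far from the value computed in the conductor-like model of toluene, 1.2 kcal/mol. B3LYP-D3(BJ)/def2-SVP puts this step's gas-phase barrier too low: on the same geometries ωB97M-V/def2-TZVP gives 25.8 kcal/mol.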